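Start with what is drawn in `COC/[CH:2]=[CH:8]/[CH2:6][O:9][C:4](N(C)C)=[CH2:7]`. C4 carries a dimethylamino group and is doubly bonded to the methylene end C7. Through O9 it is tied to the allylic methylene C6, which leads over C8 to C2, and C2 bears a methoxymethyl group. In the product `COC[C@@H:2]([CH2:7][C:4](N(C)C)=[O:9])[CH:8]=[CH2:6]` the new bond C7-C2 forms and O9-C6 breaks. C4-O9 rises to a double bond, that of a dimethylamide group, and C6-C8 rises to a double bond, now a vinyl end. C7-C4 drops to a single bond, and C8-C2 drops to a single bond. At the saddle point the reacting atoms form a ring of six atoms, shaped as a boat.

From the structures alone, the forecaster reasoned that a strong amide carbonyl and a new carbon-carbon bond would outweigh what is given up in the starting material. It therefore expected a clearly energy-releasing step. The forecaster thought the amino group on C4 should push electron density toward C7 and ease the climb. The forecaster judged that the methoxymethyl group would be close to a spectator. It also expected the boat to cost something over a chair, so its guessed barrier should sit above its chair estimate.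

Now the energies, for which the level is ωB97M-V/def2-TZVP//B3LYP-D3(BJ)/def2-SVP in the gas phase and the energies are given in electronic energy, unless something else is named; a barrier is counted from the reactant at its lowest located minimum. For this rearrangement the calculation gives a barrier in electronic energy above the reactant at its lowest located minimum at ωB97M-V/def2-TZVP//B3LYP-D3(BJ)/def2-SVP in the gas phase that comes to 27.8 kcal/mol. The blind forecast of 26.0 kcal/mol for the barrier in electronic energy above the reactant at its lowest located minimum at ωB97M-V/def2-TZVP//B3LYP-D3(BJ)/def2-SVP in the gas phase came out 1.8 kcal/mol too low, which counts as a hit. Across the whole step there is a reaction energy of -34.2 kcal/mol in electronic energy between the separate, relaxed molecules of the two sides at ωB97M-V/def2-TZVP//B3LYP-D3(BJ)/def2-SVP in the gas phase. On that quantity, the blind forecast of -25.0 kcal/mol for the reaction energy in electronic energy between the separate, relaxed molecules of the two sides at ωB97M-V/def2-TZVP//B3LYP-D3(BJ)/def2-SVP in the gas phase came out 9.2 kcal/mol too high.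

That same saddle point can be quoted in other kinds of energy. As a start, going from electronic energy to electronic energy with zero-point energy at B3LYP-D3(BJ)/def2-SVP in the gas phase lowers the barrier, counted from the reactant at its lowest located minimum, by 1.2 kcal/mol. Next, going from electronic energy to enthalpy at B3LYP-D3(BJ)/def2-SVP in the gas phase lowers the barrier, counted from the reactant at its lowest located minimum, by 1.5 kcal/mol. With the entropy term included, the saddle point has a barrier in free energy (harmonic, 1 atm) above the reactant at its lowest located minimum at ωB97M-V/def2-TZVP//B3LYP-D3(BJ)/def2-SVP in the gas phase that comes to 27.6 kcal/mol. Treating the soft vibrations differently leaves a barrier in free energy (low modes after Grimme, 1 atm) above the reactant at its lowest located minimum at ωB97M-V/def2-TZVP//B3LYP-D3(BJ)/def2-SVP in the gas phase that comes to 27.2 kcal/mol. The standard state of a free energy for dissolved species is a fixed reference concentration of one mole per litre in place of a fixed reference gas pressure. On that footing the result is a barrier in free energy (harmonic, 1 M) above the reactant at its lowest located minimum at ωB97M-V/def2-TZVP//B3LYP-D3(BJ)/def2-SVP in the gas phase that comes to 27.6 kcal/mol.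

Last comes the method applied to unchanged geometries: the barrier in electronic energy above the reactant at its lowest located minimum in the gas phase, always with the saddle point and the minima on both sides as optimised at B3LYP-D3(BJ)/def2-SVP, comes to 22.2 kcal/mol at B3LYP-D3(BJ)/def2-SVP, 20.1 kcal/mol at B3LYP-D3(BJ)/6-31G(d), 28.6 kcal/mol at M06-2X/6-31G(d), 26.3 kcal/mol at ωB97X-D/6-311+G(d,p) and 27.8 kcal/mol at ωB97M-V/def2-TZVP.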